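Which bonds have to be made and which broken to turn the open chain on the left of `COC(=O)C[C:5]([C:3](C)=[CH2:4])=[N+:1]=[N-:8]>>COC(=O)C[C:5]1=[C:3](C)[CH2:4][N:8]=[N:1]1` into the ring on the right?

As drawn, from left to right, this step is a 1,5-electrocyclisation of a vinyldiazo compound to a 3H-pyrazole.

One bond forms, C4-N8, joining the methylene end C4 of the alkene to the terminal nitrogen N8 of the diazo group. None of the drawn connections between atoms disappears.

What becomes of the carbon chain between C4 and C5? C4-C3 drops to a single bond. C3-C5 rises to a double bond. The link from C5 to N1 is drawn double on the left and single on the right.

What are the two molecules? On the left stands an open chain with a diazo group, drawn with a positive charge on N1 and a negative charge on N8. On the right stands a five-membered ring with a nitrogen-nitrogen double bond and no formal charges.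

What sits at the reacting carbons? C3 carries a methyl group. C5 carries a methylene group bonded to the methyl ester. C4 bears two hydrogens.

In this class one molecule becomes another; both reaction energies are differences between the reactant and the product, each at its lowest located minimum, product side less reactant side; a single level serves throughout, B3LYP-D3(BJ)/def2-SVP in the gas phase, for geometries and harmonic frequencies too; 298.15 K, every species an ideal gas at 1 atm.

This step's reaction energy is -9.3 kcal/mol in electronic energy and -8.0 kcal/mol in free energy: a correction of +1.3 kcal/mol.

+1.2 kcal/mol is the entropy term by itself: with the count of molecules unchanged, translation carries over and rotation nearly so; the rest of the correction, +0.1 kcal/mol, is zero-point energy and thermal enthalpy.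

For the 14,077 computed steps of whatever class in which one molecule becomes another, the largest with 26 non-hydrogen atoms, the corrections centre on a median of 0.0 kcal/mol, with four in five between -1.7 kcal/mol and +2.8 kcal/mol; for any such step of a class not counted here the electronic reaction energy stands as the estimate; margin 2.8 kcal/mol.

Counting this class alone, 97 steps give a median correction of +1.8 kcal/mol, four in five between +1.0 kcal/mol and +2.4 kcal/mol; this step's own correction lies inside that range.

For a further step of the class: add 1.8 kcal/mol to its electronic reaction energy to obtain the one in free energy; margin 0.8 kcal/mol (how far that range reaches from its median); such a margin covers the correction alone and says nothing of how accurate either reaction energy is.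

Here the rule by the count of molecules leaves -9.3 kcal/mol as it stands, and the calculation gives -8.0 kcal/mol: a gap of 1.3 kcal/mol, inside that rule's margin of 2.8 kcal/mol.

Worked with the class's median, -9.3 kcal/mol plus 1.8 kcal/mol comes to -7.5 kcal/mol, 0.5 kcal/mol from the computed -8.0 kcal/mol, inside the class's margin of 0.8 kcal/mol; of the two the class's rule lands nearer.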